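Five atoms make up the ring in which the bonds change at the saddle point of `[CH:1]#[N+:9][NH-:2].C[C:8]#[C:4]c1cccc(Cl)c1>>C[c:8]1[nH:2][n:9][cH:1][c:4]1-c1cccc(Cl)c1`. C1, N9 and N2 come from the three-atom unit, C8 and C4 from the alkyne. The step drawn here, read from left to right, is a 1,3-dipolar cycloaddition of a nitrile imine to an alkyne.

I start with what the drawing gives me. C1 carries one hydrogen and is triply bonded to N9, which has the positive charge. N2 carries the other hydrogen and the negative charge. C8 bears the methyl group, C4 bears the chlorophenyl ring, and those two carbons share the triple bond. Two bonds must form: C1-C4 and N2-C8. On the right of the arrow, the methyl group sits on C8 and the chlorophenyl ring on C4, with N2 bonded to its hydrogen.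

A barrier quoted in a paper is always a barrier at some level, and that leaves me two questions. How high is the climb to this saddle point? And how far does the number differ from level to level while the structures stay put?

The saddle point and the minima on both sides were optimised at B3LYP-D3(BJ)/def2-SVP, and each of the other levels is a single point on those structures. What follows is electronic energy at B3LYP-D3(BJ)/def2-SVP in the gas phase, with each barrier counted from the separated molecules, wherever nothing else is named.

The first stop is a level with a basis set of its own. For this pair of molecules, from B3LYP-D3(BJ)/def2-SVP to B3LYP/6-31G(d)//B3LYP-D3(BJ)/def2-SVP the barrier, counted from the separated molecules, rises by 4.6 kcal/mol (this shift includes the effect of dropping the dispersion correction); both barriers are in electronic energy in the gas phase. Now take the dispersion term away from the geometry's own level and keep its basis set. On the same saddle point, at B3LYP-D3(BJ)/def2-SVP, in electronic energy, the D3(BJ) dispersion term lowers the barrier, counted from the separated molecules, by 6.2 kcal/mol. Three levels remain, each under a name of its own. For this step, from B3LYP-D3(BJ)/def2-SVP to M06-2X/def2-TZVP//B3LYP-D3(BJ)/def2-SVP the barrier, counted from the separated molecules, rises by 4.3 kcal/mol; both barriers are in electronic energy in the gas phase. Next in line, from B3LYP-D3(BJ)/def2-SVP to PBE0-D3(BJ)/def2-SVP//B3LYP-D3(BJ)/def2-SVP the barrier, counted from the separated molecules, moves by 0.5 kcal/mol: the two values count as about the same; both barriers are in electronic energy in the gas phase. The round closes with one further level: from B3LYP-D3(BJ)/def2-SVP to ωB97M-V/def2-TZVP//B3LYP-D3(BJ)/def2-SVP the barrier, counted from the separated molecules, rises by 2.5 kcal/mol; both barriers are in electronic energy in the gas phase.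

Now the barriers themselves, in the same order of levels. One set of structures, the saddle point and the minima on both sides as optimised at B3LYP-D3(BJ)/def2-SVP, gives a barrier in electronic energy above the separated molecules in the gas phase of 8.2 kcal/mol at B3LYP-D3(BJ)/def2-SVP, 12.8 kcal/mol at B3LYP/6-31G(d), 14.4 kcal/mol at B3LYP/def2-SVP, 12.5 kcal/mol at M06-2X/def2-TZVP, 7.7 kcal/mol at PBE0-D3(BJ)/def2-SVP and 10.7 kcal/mol at ωB97M-V/def2-TZVP.

The other end of the step gets the same round of levels. How much energy separates the two starting molecules from the product? Taking the reactants and the product apart from each other, the calculation arrives at a -107.1 kcal/mol reaction energy between the separate, relaxed molecules of the two sides, in electronic energy at B3LYP-D3(BJ)/def2-SVP in the gas phase. Next comes a -100.8 kcal/mol reaction energy between the separate, relaxed molecules of the two sides, in electronic energy at B3LYP/6-31G(d)//B3LYP-D3(BJ)/def2-SVP in the gas phase. After that stands a -100.0 kcal/mol reaction energy between the separate, relaxed molecules of the two sides, in electronic energy at B3LYP/def2-SVP//B3LYP-D3(BJ)/def2-SVP in the gas phase. The round goes on with a -105.5 kcal/mol reaction energy between the separate, relaxed molecules of the two sides, in electronic energy at M06-2X/def2-TZVP//B3LYP-D3(BJ)/def2-SVP in the gas phase. Then comes a -117.9 kcal/mol reaction energy between the separate, relaxed molecules of the two sides, in electronic energy at PBE0-D3(BJ)/def2-SVP//B3LYP-D3(BJ)/def2-SVP in the gas phase. The final entry is a -109.4 kcal/mol reaction energy between the separate, relaxed molecules of the two sides, in electronic energy at ωB97M-V/def2-TZVP//B3LYP-D3(BJ)/def2-SVP in the gas phase.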